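`Cl[C@H:3]1[CH2:9][C:2](c2ccccc2)=[N:7]1>>Cl/[CH:3]=[N:7]/[C:2](c1ccccc1)=[CH2:9]`

`F[C@@H:3]1[CH2:9][C:2](c2ccccc2)=[N:7]1>>F/[CH:3]=[N:7]/[C:2](c1ccccc1)=[CH2:9]`

Each of the two reactions drawn here, read from left to right, is a four-electron ring opening of a 1-azetine.

Both reactions start from the same skeleton: a four-membered ring of C2, N7, C3 and C9, with a phenyl group on C2, a double bond between C2 and N7, and a methylene unit at C9 that links C2 to C3. In the chloro member and in the fluoro member alike, one bond breaks, C9-C3, and no bond forms between atoms that were unconnected in the ring. The ring opens at that bond, which leaves a chain running C3, N7, C2, C9. Along this chain, N7-C3 rises to a double bond, C9-C2 rises to a double bond, and C2-N7 drops to a single bond. The one group that differs is the halogen on C3: chlorine in the chloro member, fluorine in the fluoro member. It sits directly on a reacting atom, at one end of the bond that breaks. Each product is an open chain with the nitrogen inside it. Its carbon C9 is a terminal methylene, C2 still carries the phenyl group, and C3 carries the halogen and one hydrogen.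

A barrier means, for both members, the height above the reactant at its lowest located minimum; the energies in both media rest on the geometries optimised in the gas phase; at 1.0 kcal/mol or less a gap counts as too close to call; the barriers are told in electronic energy, all of them at B3LYP-D3(BJ)/def2-SVP. In the gas phase, the chloro member has a barrier of 29.7 kcal/mol and the fluoro member one of 27.6 kcal/mol; the fluoro member's is the lower by 2.1 kcal/mol. In a conductor-like polarizable continuum model of acetonitrile the calculation gives 30.9 kcal/mol for the chloro member and 28.7 kcal/mol for the fluoro member; the fluoro member's is the lower by 2.2 kcal/mol. From the gas phase to the conductor-like model of acetonitrile the chloro member's barrier moves by +1.2 kcal/mol and the fluoro member's by +1.1 kcal/mol; the gap, the fluoro member's barrier less the chloro member's, goes from -2.1 kcal/mol to -2.2 kcal/mol: a move of 0.1 kcal/mol. Taking the counted pairs of the class together, 399 pairs of 336 reactions, the same change of medium moves a barrier by 0.4 kcal/mol in the median and a pair's gap by 0.4 kcal/mol, sizes without sign; eight of ten gaps move by 0.9 kcal/mol or less; counted over the 266 pairs whose gap is called in the gas phase: the same order in the conductor-like model of acetonitrile in 248, the other order in none, too close to call in 18; this pair is among those counted. Turning to a further pair of the class, carry the gap over from the gas phase to the conductor-like model of acetonitrile unchanged and allow 0.9 kcal/mol, which covers eight cases of ten; a single barrier moves no further here than a gap: 0.4 kcal/mol in the median against 0.4 kcal/mol; how true the continuum model is lies outside these numbers. The gap of this pair moves by 0.1 kcal/mol, which lies within the 0.9 kcal/mol of eight in ten; the order of the two holds, with the fluoro member the lower in the gas phase as in the conductor-like model of acetonitrile.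

How often such an estimate holds was counted on some computed cases of the class; for further cases it may hold less often.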